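Two molecules, two ways to join them, and a chemist planning this ring wants to know which connection comes first in the energy picture. The azide `C=C[N:3]=[N+:1]=[N-:9]` carries its vinyl group on N3, has N1 in the middle of the chain and ends in N9. The alkene `CS(=O)(=O)[C:5](C)=[CH2:2]` has a bare methylene end at C2, and its other alkene carbon, C5, bears a methyl group and the methylsulfonyl group.

The two ends of the azide chain each need a carbon, and there are two ways to pair them. On the substituted carbon at terminal nitrogen path, N3 bonds to C2 and N9 bonds to C5, as drawn in `C=C[N:3]=[N+:1]=[N-:9].CS(=O)(=O)[C:5](C)=[CH2:2]>>C=C[N:3]1[N:1]=[N:9][C@@:5](C)(S(C)(=O)=O)[CH2:2]1`, and the product is `C=C[N:3]1[CH2:2][C@:5](C)(S(C)(=O)=O)[N:9]=[N:1]1`. On the substituted carbon at substituted nitrogen path the partners swap: N3 bonds to C5 and N9 bonds to C2, as drawn in `C=C[N:3]=[N+:1]=[N-:9].CS(=O)(=O)[C:5](C)=[CH2:2]>>C=C[N:3]1[N:1]=[N:9][CH2:2][C@@:5]1(C)S(C)(=O)=O`, and the product is `C=CN1N=NC[C@@]1(C)S(C)(=O)=O`.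

Each product is a five-membered ring of three nitrogens and two carbons. They are regioisomers: the same atoms, connected differently. In the second drawing, the carbon with the methylsulfonyl group is bonded directly to the nitrogen with the vinyl group, and those two groups stand on neighbouring ring atoms. On each path two bonds form, N3-N1 drops to a single bond and C2-C5 drops to a single bond.

This leaves plain questions for the calculation. How far has each new bond come at each transition state? How high is each barrier? How do the two products compare?

At the transition state of each path, the reacting atoms form a ring of five atoms. To follow the new bonds we need a yardstick: bond orders are Wiberg bond orders in the IAO basis, at B3LYP-D3(BJ)/def2-SVP. Begin with the pairing that joins the vinyl-bearing nitrogen to the methylene carbon. N3-C2 has made 34% of its change in bond order at the transition state of the substituted carbon at terminal nitrogen path, and N9-C5 has made 31% of its change in bond order. Does either bond run ahead here? N3-C2 and N9-C5 are about equally far along at the transition state of the substituted carbon at terminal nitrogen path. For the pair, the two forming bonds have made 33% of their change in bond order on average at the transition state of the substituted carbon at terminal nitrogen path.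

Now the swapped pairing, which joins the vinyl-bearing nitrogen to the substituted carbon. N3-C5 has made 32% of its change in bond order at the transition state of the substituted carbon at substituted nitrogen path, and N9-C2 has made 42% of its change in bond order. For this pair, the two forming bonds have made 37% of their change in bond order on average.

Next comes the height of each transition state. What follows is electronic energy at ωB97M-V/def2-TZVP on geometries from B3LYP-D3(BJ)/def2-SVP in the gas phase, with each barrier counted from the separated molecules, wherever nothing else is named. Set side by side, going from the substituted carbon at terminal nitrogen path to the substituted carbon at substituted nitrogen path lowers the barrier in electronic energy above the separated molecules at ωB97M-V/def2-TZVP//B3LYP-D3(BJ)/def2-SVP in the gas phase by 1.6 kcal/mol, from 19.0 kcal/mol to 17.4 kcal/mol. On these barriers, the substituted carbon at substituted nitrogen path is favoured over the substituted carbon at terminal nitrogen path, of the paths computed.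

How do the two transition states compare? Start with their place along the road from the starting molecules to the ring. The transition state is early in both paths. What about the overall share of bond making? The mean share of their change in bond order that the two forming bonds have made at the transition state of the substituted carbon at terminal nitrogen path, 33%, and that at the transition state of the substituted carbon at substituted nitrogen path, 37%, are about the same. How evenly do the two new bonds come in on each path? The synchronicity at the transition state of the substituted carbon at substituted nitrogen path, 0.87, is smaller than that at the transition state of the substituted carbon at terminal nitrogen path, 0.95.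

Now the two ring products. The reaction energy in electronic energy between the separate, relaxed molecules of the two sides at ωB97M-V/def2-TZVP//B3LYP-D3(BJ)/def2-SVP in the gas phase on the substituted carbon at terminal nitrogen path, -34.7 kcal/mol, is lower than that on the substituted carbon at substituted nitrogen path, -31.9 kcal/mol.

One check remains, on the method used for the geometries. The barrier in electronic energy above the separated molecules at B3LYP-D3(BJ)/def2-SVP in the gas phase on the substituted carbon at substituted nitrogen path, 9.1 kcal/mol, is lower than that on the substituted carbon at terminal nitrogen path, 11.7 kcal/mol.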